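Start with the groups on and next to the reacting atoms of `C[C:3]1=[C:5](C(=O)C(F)(F)F)[N:6](C)[C:4](=[O:9])[C:2]1=O`. C4 carries O9 as a carbonyl and sits between N6 and C2. C2 is a carbonyl carbon as well, with an oxygen of its own, and its other ring neighbour is C3. A methyl group stands on N6 and another on C3. C5 carries a carbonyl group that ends in a trifluoromethyl group. The ring counts five atoms, and its one carbon-carbon double bond lies between C3 and C5. The reaction as drawn is `C[C:3]1=[C:5](C(=O)C(F)(F)F)[N:6](C)[C:4](=[O:9])[C:2]1=O>>C[C:3](/[C:5](C(=O)C(F)(F)F)=[N:6]/C)=[C:2]=O.[C-:4]#[O+:9]`. The step drawn here, read from left to right, is a loss of carbon monoxide from a pyrrole-2,3-dione to an imidoylketene. Two bonds break, N6-C4 and C4-C2, and both end at C4. The ring is open once they are gone. C4 leaves with O9 as `[C-:4]#[O+:9]`, drawn with a triple bond between the two atoms, a formal negative charge on C4 and a formal positive charge on O9. What remains is the open chain `C/[N:6]=[C:5](\C(=O)C(F)(F)F)[C:3](C)=[C:2]=O`, which runs from N6 through C5 and C3 to C2. C3-C5 drops to a single bond. N6-C5 rises to a double bond, and N6 now has two partners, C5 and its methyl carbon. C2-C3 rises to a double bond, and C2 now carries two double bonds, one to C3 and one to its oxygen. Every structure stays as optimised in the gas phase; a solvent model changes the energy alone; a barrier is counted from the reactant at its lowest located minimum; every barrier here is an electronic energy at B3LYP-D3(BJ)/def2-SVP. For this step the calculation gives a barrier of 53.7 kcal/mol in a conductor-like polarizable continuum model of acetonitrile and of 55.4 kcal/mol in the SMD (solvation model based on density) continuum model of acetonitrile, and the shift is +1.7 kcal/mol. In the class as counted, 245 steps, the barrier shifts by a median of +1.6 kcal/mol, in eight of ten steps by +1.3 kcal/mol to +1.9 kcal/mol; this step, itself counted, lies within that span. When a further step of the class is taken up, the barrier in the SMD model of acetonitrile is estimated as the one in the conductor-like model of acetonitrile plus 1.6 kcal/mol; that estimate has a margin of 0.3 kcal/mol (so far does the span reach from its median); such a margin leaves each model's own error aside. For the step at hand, 53.7 kcal/mol plus 1.6 kcal/mol gives 55.3 kcal/mol, while the SMD model of acetonitrile gives 55.4 kcal/mol; the two lie 0.1 kcal/mol apart, inside the margin; had nothing been added, 1.7 kcal/mol would lie between the two.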